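`O=[C:1]=[CH:3]Cl.Fc1cc(F)cc([CH:4]=[O:7])c1>>O=[C:1]1[C@H:3](Cl)[C@@H:4](c2cc(F)cc(F)c2)[O:7]1`

`O=[C:1]=[CH:3]F.Fc1cc(F)cc([CH:4]=[O:7])c1>>O=[C:1]1[C@@H:3](F)[C@H:4](c2cc(F)cc(F)c2)[O:7]1`

The two reactions drawn here belong to one class: read from left to right, each is a [2+2] cycloaddition of a ketene with a carbonyl compound to a beta-lactone.

The chloro member and the fluoro member share one partner, a benzaldehyde whose ring carries two fluorine atoms, each meta to the aldehyde group; its aldehyde carbon is C4 and its carbonyl oxygen is O7. These ring fluorines stand further off from the reacting atoms. The ketene skeleton is also common to both: C1 is the central carbon, double-bonded to the terminal oxygen and to C3, and C3 carries one hydrogen and one halogen. In both reactions two bonds form: C3-C4 joins the terminal ketene carbon to the aldehyde carbon, and C1-O7 joins the central ketene carbon to the aldehyde oxygen. No bond breaks as drawn: C3-C1 drops to a single bond, and C4-O7 drops to a single bond. The one group that differs is the halogen on C3: chlorine in the chloro member, fluorine in the fluoro member. It sits directly on C3, an atom that gains a bond, and next to C1, which gains one as well. Each product holds a four-membered ring. Its ring atoms are C1, C3, C4 and O7; C1 is a carbonyl carbon, C3 bears the halogen and one hydrogen, and C4 bears the difluorophenyl ring and one hydrogen.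

At 1.0 kcal/mol or less a gap counts as too close to call; every barrier below is computed at B3LYP-D3(BJ)/def2-SVP in the gas phase; the two barriers have the same kind of zero: the separated molecules; one set of geometries, from B3LYP-D3(BJ)/def2-SVP, serves both kinds of energy, and the harmonic frequencies come from there too; a free energy here means 298.15 K and an ideal gas at 1 atm for every molecule; two freely moving molecules have become one body at the saddle point, which trades translation and rotation for vibration, and the free energy counts this trade where the electronic energy does not.

The chloro member comes to a barrier of 10.0 kcal/mol in electronic energy, the fluoro member to one of 5.9 kcal/mol: the two lie 4.1 kcal/mol apart, and the fluoro member has the lower barrier.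

In free energy one finds a barrier of 23.6 kcal/mol for the chloro member and of 19.3 kcal/mol for the fluoro member, a gap of 4.3 kcal/mol with the fluoro member as the lower.

Going from electronic energy to free energy, the barrier of the chloro member moves by +13.6 kcal/mol, that of the fluoro member by +13.4 kcal/mol; taken as the fluoro member's barrier less the chloro member's, the gap is -4.1 kcal/mol in electronic energy and -4.3 kcal/mol in free energy, a move of 0.2 kcal/mol.

With 461 pairs of 357 reactions of this class counted, the median size of a barrier's move is 14.1 kcal/mol, that of a gap's move 0.3 kcal/mol; 0.8 kcal/mol or less is the move of eight gaps in ten; of the 338 pairs whose gap is called in electronic energy, the order in free energy is the same in 325, the reverse in none and too close to call in 13; the count takes in this pair too.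

When a further pair of the class is taken up, the gap in free energy is estimated as the gap in electronic energy, plus or minus 0.8 kcal/mol in eight cases of ten; against a gap's 0.3 kcal/mol, a barrier's own median move is 14.1 kcal/mol: twice as much or more; how true the harmonic treatment is lies outside these numbers.

This pair's gap moves by 0.2 kcal/mol, within the allowance of 0.8 kcal/mol; and the order stands: the lower barrier is the fluoro member's in electronic energy and in free energy.

How often such an estimate holds was counted on some computed cases of the class; for further cases it may hold less often.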